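The question: which bonds change in the step `CC(C)[N:4]=[N+:1]=[N-:5].C/[CH:3]=[CH:8]/C=O>>CC(C)[N:4]1[N:1]=[N:5][C@@H:3](C)[C@@H:8]1C=O`, and how high is its barrier?

Two bonds have to be made, N4-C8 and N5-C3, and no bond has to break outright. N4-N1 drops to a single bond and C8-C3 drops to a single bond, while N1-N5 is drawn double on both sides of the arrow. The azide `CC(C)[N:4]=[N+:1]=[N-:5]` is an unbranched chain of three nitrogens: N4 carries the isopropyl group, N1 stands in the middle with a formal plus charge, and N5 is the terminal atom with a formal minus charge. The aldehyde `C/[CH:3]=[CH:8]/C=O` has its carbon-carbon double bond between C3, which bears the methyl group, and C8, which bears the formyl group, and these two groups are drawn trans across it. Each end of the azide goes to one end of that double bond: N4, the substituted nitrogen, goes to C8, and N5, the terminal nitrogen, goes to C3. In the product `CC(C)[N:4]1[N:1]=[N:5][C@@H:3](C)[C@@H:8]1C=O` the atoms N4, N1, N5, C3 and C8 make a five-membered ring as drawn. N4 keeps the isopropyl group and has single bonds to N1 and C8; N1 and N5 are joined by the one double bond of the ring; C3 and C8 are joined by a single bond, and each holds one hydrogen and its original substituent. Every atom of the product is drawn neutral, with the formal charges of N1 and N5 gone. The isopropyl, methyl and formyl groups enter no bond change on the way. N4-C8 and N5-C3 form in the same step, with one transition state between the two structures. At that transition state the formyl group is s-trans to the reacting C8-C3 double bond, and the reacting atoms form a ring of five atoms. What remains is the barrier to reach it.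

Energies are electronic, at B3LYP-D3(BJ)/def2-SVP; the barrier is counted from the complex of the two partners; each number in a solvent rests on single points at the gas-phase geometries and is set against the gas phase; 0.5 kcal/mol or less counts as about the same.

The calculation gives this step a barrier of 20.0 kcal/mol in the gas phase.

In acetonitrile the conductor-like model raises the barrier by 0.5 kcal/mol and SMD lowers it by 0.2 kcal/mol: both count as about the same as in the gas phase.

In toluene the conductor-like model raises the barrier by 0.3 kcal/mol and SMD lowers it by 0.5 kcal/mol: both count as about the same as in the gas phase.

Acetonitrile and toluene leave the barrier about where the other does, 0.2 kcal/mol apart, both in the conductor-like model.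

The charges are IAO charges.

The labelled atoms are the azide nitrogens N4, N1 and N5 and the alkene carbons C3 and C8: N4-C8 and N5-C3 form at them, N4-N1 and C8-C3 each drop to a single bond, and N1-N5 is drawn double on both sides.

Signs aside, the labelled atoms bear 0.29 e less charge at the transition state than at the reactant end of the path.

Of every 100 steps computed alike whose labelled atoms bear over 0.10 e less charge, signs aside, at the transition state, acetonitrile in the conductor-like model lowers the barrier in 31, leaves it about the same in 36 and raises it in 33: this step is one of the 36 with about the same barrier; in SMD acetonitrile leaves this step's barrier about the same.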